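Two bonds have to be made in `C[C:4]#[N+:9][O-:6].CC(=O)[C:2]#[CH:8]>>CC(=O)[c:2]1[o:6][n:9][c:4](C)[cH:8]1`: C4-C8, between the nitrile carbon and the terminal alkyne carbon, and O6-C2, between the oxygen and the alkyne carbon that carries the acetyl group. No bond is drawn as broken outright; C4-N9 and C8-C2 are drawn as triple bonds on the left and as ring bonds on the right. In the left-hand dipole, N9 stands between C4 and O6, so C4 and O6 are the two ends of a chain of three atoms. In the alkyne, C2 and C8 are the two ends of the other partner's reacting unit. Reading round the ring of the product gives C2, O6, N9, C4 and C8, five atoms in all, with the acetyl group on C2, the methyl group on C4 and the one ring hydrogen on C8. The formal charges on N9 and O6 are absent from the product as drawn. As drawn, from left to right, this step is a 1,3-dipolar cycloaddition of a nitrile oxide to an alkyne.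

At the saddle point the reacting atoms form a ring of five atoms. That saddle point and the minima on both sides were optimised at B3LYP-D3(BJ)/def2-SVP in the gas phase; every other level named below is a single point on those geometries. How high does the saddle point stand above the two separated reactants? How far does that number differ from one level to another? And what separates the two sides of the reaction at each level? Unless something else is named, an energy here is an electronic energy at B3LYP-D3(BJ)/def2-SVP in the gas phase and a barrier is counted from the separated molecules.

The shifts come one level at a time, in the order of the names: one functional after another, and within a functional one basis set after another. To start with, in electronic energy in the gas phase, the change from B3LYP-D3(BJ)/def2-SVP to B3LYP/6-31G(d)//B3LYP-D3(BJ)/def2-SVP raises the barrier, counted from the separated molecules, by 3.6 kcal/mol. Next in line, in electronic energy in the gas phase, the change from B3LYP-D3(BJ)/def2-SVP to ωB97X-D/def2-SVP//B3LYP-D3(BJ)/def2-SVP raises the barrier, counted from the separated molecules, by 4.1 kcal/mol. For the second basis set under that same name, in electronic energy in the gas phase, the change from B3LYP-D3(BJ)/def2-SVP to ωB97X-D/6-311+G(d,p)//B3LYP-D3(BJ)/def2-SVP raises the barrier, counted from the separated molecules, by 5.5 kcal/mol. The last of the four is a further functional: in electronic energy in the gas phase, the change from B3LYP-D3(BJ)/def2-SVP to M06-2X/def2-TZVP//B3LYP-D3(BJ)/def2-SVP raises the barrier, counted from the separated molecules, by 7.2 kcal/mol.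

Now the barriers themselves, in the same order, beginning at the geometry's own level. The calculation starts from a 7.2 kcal/mol barrier above the separated molecules, in electronic energy at B3LYP-D3(BJ)/def2-SVP in the gas phase. Beside it stands a 10.8 kcal/mol barrier above the separated molecules, in electronic energy at B3LYP/6-31G(d)//B3LYP-D3(BJ)/def2-SVP in the gas phase. Next comes an 11.3 kcal/mol barrier above the separated molecules, in electronic energy at ωB97X-D/def2-SVP//B3LYP-D3(BJ)/def2-SVP in the gas phase. The following single point gives a 12.7 kcal/mol barrier above the separated molecules, in electronic energy at ωB97X-D/6-311+G(d,p)//B3LYP-D3(BJ)/def2-SVP in the gas phase. The series closes with a 14.4 kcal/mol barrier above the separated molecules, in electronic energy at M06-2X/def2-TZVP//B3LYP-D3(BJ)/def2-SVP in the gas phase.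

What lies between the two sides, with C4-C8 and O6-C2 in place in the product? The geometry's own level has a reaction energy of -85.1 kcal/mol between the separate, relaxed molecules of the two sides, in electronic energy at B3LYP-D3(BJ)/def2-SVP in the gas phase. Beside it stands a reaction energy of -83.9 kcal/mol between the separate, relaxed molecules of the two sides, in electronic energy at B3LYP/6-31G(d)//B3LYP-D3(BJ)/def2-SVP in the gas phase. Next comes a reaction energy of -90.5 kcal/mol between the separate, relaxed molecules of the two sides, in electronic energy at ωB97X-D/def2-SVP//B3LYP-D3(BJ)/def2-SVP in the gas phase. The following single point gives a reaction energy of -85.1 kcal/mol between the separate, relaxed molecules of the two sides, in electronic energy at ωB97X-D/6-311+G(d,p)//B3LYP-D3(BJ)/def2-SVP in the gas phase. The series closes with a reaction energy of -83.0 kcal/mol between the separate, relaxed molecules of the two sides, in electronic energy at M06-2X/def2-TZVP//B3LYP-D3(BJ)/def2-SVP in the gas phase.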